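In `Cl/[CH:1]=[CH:3]/[CH:9]=[CH2:2].C1CC1[CH:5]=[O:4]>>Cl[C@H:1]1[CH:3]=[CH:9][CH2:2][C@@H:5](C2CC2)[O:4]1` two new bonds form, C2-C5 and C1-O4, and they close a ring. As drawn, an open-chain chlorodiene meets an aldehyde that carries a cyclopropyl group, and the product is a six-membered ring holding one oxygen atom, with the chlorine and the cyclopropyl group on the two ring carbons next to that oxygen. For the names of the two molecules, partner A is `[CH2:2]=[CH:9]/[CH:3]=[CH:1]/Cl`, which bears C1, C2, C3 and C9, and partner B is `[O:4]=[CH:5]C1CC1`, which bears O4 and C5. In the calculation, where the path begins, the two partners lie side by side in one complex.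

Reactant end of the path, transition state, product end: in that order, the Wiberg orders (IAO basis, at B3LYP-D3(BJ)/def2-SVP) of the bonds that change: C2-C5 0.00, 0.50, 0.99; C1-O4 0.01, 0.34, 1.07; C9-C3 1.10, 1.44, 1.89; C2-C9 1.89, 1.37, 1.03; C3-C1 1.83, 1.42, 1.03; C5-O4 1.86, 1.40, 0.91.

C2 is the methylene end of the diene chain and C5 the aldehyde carbon that bears the cyclopropyl group; C1 is the chlorine-bearing end of the chain and O4 the aldehyde oxygen. For these two new bonds, at the transition state C2-C5, which forms, has gone through 50% of its change in bond order, the most among the bonds that form or break, and C1-O4, which forms, through 32%, the least. The reacting atoms form a ring of six atoms at the endo transition state. The transition state has a single imaginary frequency of 601i cm-1; of the stretching of the two forming bonds in that mode C2-C5 makes up the largest share, 74%. The diene chain and the carbonyl group both have to change shape on the way there: to reach its shape at the transition state partner A needs 26.5 kcal/mol of electronic energy and partner B 17.6 kcal/mol at B3LYP-D3(BJ)/def2-SVP in the gas phase: the larger part of the distortion is partner A's. Against that cost the computed structure shows an electronic interaction energy of -20.4 kcal/mol between the two distorted partners at the transition state at B3LYP-D3(BJ)/def2-SVP in the gas phase.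

In e, and once more in the order reactant end of the path, transition state, product end, the labelled atoms bear these IAO charges, at B3LYP-D3(BJ)/def2-SVP: C2 -0.28, -0.29, -0.26; C9 -0.13, -0.08, -0.13; C3 -0.15, -0.19, -0.17; C1 -0.14, -0.02, 0.12; C5 0.27, 0.17, 0.10; O4 -0.40, -0.46, -0.35.

C1 has chlorine on one side and the chain carbon C3 on the other, and in the product it also holds the ring oxygen. By the computed charges, the largest shift toward positive charge among the labelled atoms on the way to the transition state is C1's: 0.12 e. Reactant end of the path, transition state, product end: in that order, the sum of the Wiberg orders of the changing bonds that end at one atom: C1 (C1-O4 and C3-C1): 1.84, 1.76, 2.10, the transition state's neither the lowest nor the highest of the three by as much as 0.10.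

For the joining of the chlorodiene and the aldehyde the calculation gives a barrier in electronic energy above the separated molecules at ωB97M-V/def2-TZVP//B3LYP-D3(BJ)/def2-SVP in the gas phase that comes to 27.7 kcal/mol.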